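The reaction `C1CC1[C:2](C1CC1)=[S+:9][O-:7].FC(F)(F)[C:6]#[CH:5]>>FC(F)(F)[C:6]1=[CH:5][C:2](C2CC2)(C2CC2)[S:9][O:7]1` has two bonds to make, C2-C5 and O7-C6, and two multiple bonds to reduce in order, C2-S9 and C5-C6. As drawn, from left to right, this step is a 1,3-dipolar cycloaddition of a sulfine (a thiocarbonyl oxide) to an alkyne. The sulfine `[O-:7][S+:9]=[C:2](C1CC1)C1CC1` supplies a chain of three atoms, C2, S9 and O7, with S9 in the middle. As drawn, S9 carries a formal positive charge and O7 a formal negative charge, and S9 is doubly bonded to C2 and singly bonded to O7. C2 carries two cyclopropyl groups, each a ring of three carbon atoms, and it bears no hydrogen. The alkyne `[CH:5]#[C:6]C(F)(F)F` supplies two atoms, C5 and C6, joined by a triple bond. C5 carries one hydrogen, and C6 carries the trifluoromethyl group. The two ends of the chain meet the two alkyne carbons in one particular pairing: C2 bonds to C5, the carbon with the hydrogen, and O7 bonds to C6, the carbon with the trifluoromethyl group. C2-S9 drops to a single bond. The triple bond C5-C6 becomes a double bond. The bond O7-S9 is drawn single on both sides of the arrow. The product `FC(F)(F)[C:6]1=[CH:5][C:2](C2CC2)(C2CC2)[S:9][O:7]1` is a neutral molecule with a new five-membered ring of C2, C5, C6, O7 and S9. In this ring C2 is a saturated carbon bearing both intact cyclopropyl groups, S9 is a neutral sulfur with two single bonds, and O7 links S9 to C6, which retains the trifluoromethyl group. Geometries from B3LYP-D3(BJ)/def2-SVP; on them electronic energies in the gas phase, barriers from the separated molecules. At B3LYP-D3(BJ)/def2-SVP this step's barrier is 12.2 kcal/mol, at ωB97M-V/def2-TZVP 21.1 kcal/mol: a move by +8.9 kcal/mol. The 511 steps of its class computed alike show +10.6 kcal/mol in the median for that change, eight of ten between +9.5 kcal/mol and +11.7 kcal/mol: this step lies under the lower end of that span. For a next step of this class computed alike: add the class's median to the barrier at B3LYP-D3(BJ)/def2-SVP and allow for 1.1 kcal/mol: so near the sum came to the barrier at ωB97M-V/def2-TZVP in eight of ten or more of these steps. On this step itself 12.2 kcal/mol with the median added gives 22.8 kcal/mol, 1.7 kcal/mol from the 21.1 kcal/mol at ωB97M-V/def2-TZVP: outside that allowance.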